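Let us begin with what the forecaster had on its desk: the two structures, the bonds that change, the level and the medium, and no number from the calculation. We write the reaction on the board as drawn: `COC(=O)[c:3]1c(=O)o[cH:1][cH:5][cH:7]1.C[C:6](Cl)=[CH2:8]>>COC(=O)[C@@:3]12C(=O)O[C@@H:1]([CH:5]=[CH:7]1)[C@:6](C)(Cl)[CH2:8]2`. As drawn, from left to right, this step is a Diels-Alder reaction of a 2-pyrone with an alkene. Reading the board from left to right, partner A is `COC(=O)[c:3]1[cH:7][cH:5][cH:1]oc1=O`, which bears C1, C3, C5 and C7, and partner B is `[CH2:8]=[C:6](C)Cl`, which bears C6 and C8.

Let us walk around the drawing. Partner A is a six-membered ring that holds one ring oxygen and a lactone carbonyl. C3 carries the ester group and is bonded to the lactone carbonyl carbon. C1 is the ring carbon bonded to the ring oxygen, and C5 and C7 link C1 to C3. In partner B, C6 carries the methyl group and the chlorine, and C8 is the methylene end. C3-C8 and C1-C6 are the two bonds that form, and no bond breaks in this step. C7-C5 rises to a double bond, while C3-C7, C5-C1 and C8-C6 each drop to a single bond. The lactone carbonyl and the ring oxygen end up as a bridge between C3 and C1.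

Now we retrace the forecaster's thinking. The forecaster reasoned that the lactone carbonyl and the ester group would pull electron density out of the ring. It reasoned that the methyl group and the chlorine lone pairs would push density toward C8. The forecaster concluded that C8 would pair with the ester-bearing C3, and that C3-C8 would be the tighter of the two contacts at the transition state. C1-C6 was expected to stay long because it would join the oxygen-bearing end of the ring to the carbon with chlorine and methyl.

The forecaster thought the barrier would have to pay for the delocalization that the ring would give up. The new quaternary carbon at C3 should add to that cost, and the carbon with chlorine and methyl should add to it too. The forecaster reasoned that the match between an electron-poor ring and a mildly donating alkene would lower the cost again. It inferred one figure for the barrier from that balance, counted from the complex of the two partners. The ring should still be largely intact at the saddle point, and the forecaster judged that the transition state would be central overall.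

Now the calculation goes on the board. Before we write any energy, we need one convention: energies are given in electronic energy at ωB97M-V/def2-TZVP//B3LYP-D3(BJ)/def2-SVP in the gas phase, unless something else is named, and a barrier is counted from the complex of the two partners. Across the whole step, the calculation gives a reaction energy of -22.7 kcal/mol in electronic energy between the minima at the two ends of the path at ωB97M-V/def2-TZVP//B3LYP-D3(BJ)/def2-SVP in the gas phase. We turn to the height of the pass. The climb to the saddle point is a barrier in electronic energy above the complex of the two partners at ωB97M-V/def2-TZVP//B3LYP-D3(BJ)/def2-SVP in the gas phase that comes to 30.6 kcal/mol. The blind forecast of 24.0 kcal/mol for the barrier in electronic energy above the complex of the two partners at ωB97M-V/def2-TZVP//B3LYP-D3(BJ)/def2-SVP in the gas phase lies 6.6 kcal/mol under the calculated value.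

Next we take the geometry of the saddle point, one forming bond at a time. The optimised structure has C3-C8 measuring 2.22 Å at the transition state. The forecast of 2.10 Å for C3-C8 is 0.12 Å shorter than the calculated value and counts as a hit. The other forming bond is C1-C6 measuring 2.17 Å. The forecast of 2.70 Å for C1-C6 is 0.53 Å longer than the calculated value. Then the path ends with C3-C8 measuring 1.56 Å at the product end of the path and C1-C6 measuring 1.55 Å.

What do the electrons do at the saddle point? For that question we fix our terms: by bond order is meant the Wiberg bond order in the IAO basis, by charge the IAO charge, at B3LYP-D3(BJ)/def2-SVP. Around the ring, the computed structure has C7-C5 with a bond order of 1.52 at the transition state, C3-C7 with a bond order of 1.30 and C5-C1 with a bond order of 1.32. On the alkene side we read C8-C6 with a bond order of 1.43. Between the two forming bonds, the bond order of C3-C8 at the transition state, 0.38, and that of C1-C6, 0.39, are about the same.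

We should also look at the orbitals of the two partners. Here the gap from the HOMO of partner B to the LUMO of partner A at B3LYP-D3(BJ)/def2-SVP, 4.5 eV, is smaller than the gap from the HOMO of partner A to the LUMO of partner B at B3LYP-D3(BJ)/def2-SVP, 6.9 eV. As for the charge that crosses between them, partner B has given up 0.04 e of charge at the transition state, and partner A has taken up 0.04 e of charge at the transition state. The path has a single stage, with a synchronicity of 0.99 at the transition state.

That leaves one question for the board: how far along the path does the saddle point stand? C3-C8 has covered 40% of the way to its product bond order at the transition state, and C1-C6 has covered 41% of the way to its product bond order. The two forming bonds have made 40% of their change in bond order on average. The blind forecast that the transition state would be central holds: the transition state is central.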